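Let us start with what the two drawings show. The first molecule, `Br[c:7]1[cH:2][cH:1]o[cH:8]1`, is a five-membered ring with one oxygen; C1 and C8 are the ring carbons next to that oxygen, and bromine sits on C7, next to C8. The second, `N#C/[CH:4]=[CH:5]/Cl`, is an alkene with the cyano group on C4 and chlorine on C5. In the product `N#C[C@H:4]1[C@H:5](Cl)[C@@H:1]2[CH:2]=[C:7](Br)[C@H:8]1O2` there are two new bonds: C1-C5 forms and C8-C4 forms. The ring oxygen ends up as a bridge between C1 and C8. The reacting atoms form a ring of six at the transition state, and the arrangement is exo.

What would one say before any number? The forecaster reasoned that the cyano group makes the alkene a better acceptor, which should bring the barrier under that of a plain alkene. It thought that chlorine would change the barrier hardly at all, and that it should weaken the new bond at C5 and take something off the energy released. The forecaster judged the bromine too remote to count. The forecaster argued that the five-membered ring gives up its special stabilisation in the adduct, so that the barrier should stay high for such an alkene and the reaction should be only moderately downhill.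

Now we need a convention: energies are given in electronic energy at ωB97M-V/def2-TZVP//B3LYP-D3(BJ)/def2-SVP in the gas phase, unless something else is named, and a barrier is counted from the separated molecules. For our saddle point the calculation gives a barrier of 19.9 kcal/mol in electronic energy above the separated molecules at ωB97M-V/def2-TZVP//B3LYP-D3(BJ)/def2-SVP in the gas phase. On the height of the climb, the blind forecast of 19.5 kcal/mol for the barrier in electronic energy above the separated molecules at ωB97M-V/def2-TZVP//B3LYP-D3(BJ)/def2-SVP in the gas phase lies 0.4 kcal/mol under the calculated value and counts as a hit. The blind forecast of -11.0 kcal/mol for the reaction energy in electronic energy between the separate, relaxed molecules of the two sides at ωB97M-V/def2-TZVP//B3LYP-D3(BJ)/def2-SVP in the gas phase lies 5.2 kcal/mol over the calculated value.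

Next we change the kind of energy and keep everything else. Going from electronic energy to electronic energy with zero-point energy at B3LYP-D3(BJ)/def2-SVP in the gas phase raises the barrier, counted from the separated molecules, by 1.2 kcal/mol. For the enthalpy, going from electronic energy to enthalpy at B3LYP-D3(BJ)/def2-SVP in the gas phase moves the barrier, counted from the separated molecules, by 0.6 kcal/mol, which counts as about the same. The free energy of activation is the free energy of the saddle point minus that of the starting molecules, with thermal and entropic terms included at a chosen temperature and standard state. In its harmonic form we write down a barrier of 34.2 kcal/mol in free energy (harmonic, 1 atm) above the separated molecules at ωB97M-V/def2-TZVP//B3LYP-D3(BJ)/def2-SVP in the gas phase. With the other treatment of the soft vibrations and the other standard state we have a barrier of 33.0 kcal/mol in free energy (low modes after Grimme, 1 M) above the separated molecules at ωB97M-V/def2-TZVP//B3LYP-D3(BJ)/def2-SVP in the gas phase.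

Last, the same geometries with other functionals: the barrier in electronic energy above the separated molecules in the gas phase, always with the saddle point and the minima on both sides as optimised at B3LYP-D3(BJ)/def2-SVP, comes to 16.8 kcal/mol at B3LYP-D3(BJ)/def2-SVP, 16.8 kcal/mol at M06-2X/6-31G(d), 16.0 kcal/mol at PBE0-D3(BJ)/def2-TZVP, 22.7 kcal/mol at ωB97X-D/def2-TZVP and 19.9 kcal/mol at ωB97M-V/def2-TZVP. Among these, set against B3LYP-D3(BJ)/def2-SVP, ωB97X-D/def2-TZVP//B3LYP-D3(BJ)/def2-SVP raises the barrier, counted from the separated molecules, by 5.9 kcal/mol, both in electronic energy in the gas phase.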